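Exam question: what does the step `O=[C:5]1[CH:6]=[CH:9][C@@:8]1(F)C1CC1>>O=[C:5]=[CH:6]/[CH:9]=[C:8](/F)C1CC1` change in its bonds, and where does it stand in its class?

C8 carries a fluorine atom and a cyclopropyl group and is bonded to the carbonyl carbon C5, while C6 and C9 each carry one hydrogen atom. The step drawn here, read from left to right, is an electrocyclic ring opening of a cyclobutenone to a vinylketene.

The reactant is a four-membered ring ketone with one carbon-carbon double bond in the ring. The product is an open chain in which C5 is double-bonded to oxygen and to C6. C5-C8 breaks, and the ring opens. No new bond joins two atoms that were unbonded in the reactant. C5-C6 rises to a double bond, C9-C8 rises to a double bond, and C6-C9 drops to a single bond. C8 is drawn as a stereocentre in the reactant and is an alkene carbon in the product.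

Only the level of the energy changes: the geometries are those of B3LYP-D3(BJ)/def2-SVP; a reaction energy is the difference between the reactant and the product, each at its lowest located minimum; all energies are electronic energies in the gas phase. This step's reaction energy is -7.5 kcal/mol at B3LYP-D3(BJ)/def2-SVP and -3.0 kcal/mol at ωB97M-V/def2-TZVP, a shift of +4.5 kcal/mol. Over 919 counted steps of this class, shifts run from +1.2 kcal/mol to +4.1 kcal/mol in eight cases of ten, with a median of +2.6 kcal/mol; this step, one of those counted, lies over that span. For a further step in this class, add 2.6 kcal/mol to its reaction energy at B3LYP-D3(BJ)/def2-SVP to estimate the one at ωB97M-V/def2-TZVP, with a margin of 1.5 kcal/mol, that span's farthest reach from its median; it is the shift's spread that the margin measures: how near either level comes to the true value is another matter. Applied to this step, the rule turns -7.5 kcal/mol into -4.9 kcal/mol (plus 2.6 kcal/mol); at ωB97M-V/def2-TZVP the calculation gives -3.0 kcal/mol; 1.9 kcal/mol apart, outside the margin.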